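What is the first structure, as drawn? It is `CC(=C=O)C(C)C`, and with labels on the atoms that take part it reads `C[CH:1]([C:4](C)=[C:3]=[O:5])[CH3:6]`. One part of it is a ketene unit: O5 is double-bonded to C3, and C3 is double-bonded to C4. C3 has no other neighbour. C4 carries a methyl group and C1. C1 is the middle carbon of an isopropyl group. It holds one hydrogen and two methyl groups, and one of these methyl carbons is C6. There is no ring anywhere in the drawing.

What is a label worth once one step is laid against the next, and what has changed, by the labels, when the last structure is reached?

Our convention, and no finding, settles which of several like atoms carries a label into the next step; apart from that an atom keeps its label through the whole chain. From the first structure to the last, by the labels: C6-C3 and C1-O5 are there at the end and were not at the start; C6-C1 was there at the start and is not at the end.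

What remains open? Which bond changes belong to which step? What molecule stands between the two steps? How far has each bond come at each saddle point, and how high are the barriers?

What changes in the first step? In step 1 C6-C3 forms and C6-C1 breaks. C6 is a methyl carbon in the reactant and a methyl carbon in the product. What differs between the two drawings is the carbon that holds it.

What molecule does that give? It gives `C/C=C(\C)C(C)=O`, with labels `C/[CH:1]=[C:4](\C)[C:3](=[O:5])[CH3:6]`. In this product C3 is a ketone carbon, double-bonded to O5 and single-bonded to C6 and C4. C1 keeps one methyl group and one hydrogen, and it is double-bonded to C4. Between the two drawings C3-C4 drops to a single bond and C4-C1 rises to a double bond. The cumulated unit of the reactant is gone. The product is an open-chain enone in which O5, C3, C4 and C1 stand in a row, joined by a double, a single and a double bond.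

What does the saddle point of this step look like? The reacting atoms C6, C1, C4 and C3 form a ring of four atoms there. The optimised structure has 2.23 Å for C6-C1 and 2.10 Å for C6-C3 at the saddle point of step 1.

How much bonding does each contact carry in that picture? For all that is said on this, the charges are IAO charges and the bond orders are of Wiberg's kind, in the IAO basis, at B3LYP-D3(BJ)/def2-SVP on the data set's geometries. On the two bonds of the methyl carbon the calculation finds a C6-C1 bond order of 0.41 at the saddle point of step 1 and a C6-C3 bond order of 0.42. The carbon backbone beside them shows a C3-C4 bond order of 1.42 and a C4-C1 bond order of 1.28.

How high is the barrier, and what kind of energy is meant?

At B3LYP-D3/TZVP in the gas phase, all energies are electronic energies, without zero-point or thermal corrections; a barrier counts from the molecule before its step, optimised on its own. The RGD1 data set reports no path followed from any of these saddle points at a DFT level: it tied each to its reaction by a trained classifier; the energies, at B3LYP-D3/TZVP, are the set's; the bond orders and charges, at B3LYP-D3(BJ)/def2-SVP on its geometries, are ours. The data set lists step 1 in the opposite direction: there the side told here as the reactant is listed as the product, and the barrier told here is counted from the data set's own energies of the saddle point and of that side.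

What comes out for the methyl shift is a barrier of 73.6 kcal/mol for step 1. Beside it stands a reaction energy of -9.3 kcal/mol for step 1. The way back has a reverse barrier of 82.9 kcal/mol for step 1.

What can be read off the enone before anything changes in it? In `C/[CH:1]=[C:4](\C)[C:3]([CH3:6])=[O:5]` O5 and C1 are the outer atoms of the row O5, C3, C4, C1, and they are not bonded to each other. A bond between the outer atoms of such a row makes a ring of it.

What changes in the second step? In step 2 C1-O5 forms.

What molecule does that give? It gives `CC1=C(C)C(C)O1`, with labels `C[CH:1]1[O:5][C:3]([CH3:6])=[C:4]1C`. This product is a ring of four atoms, three carbons and one oxygen, with one double bond inside it. C1 is bonded to O5, to C4, to a methyl group and to a hydrogen. C3 holds O5, C4 and the methyl carbon C6. Between the two drawings C4-C1 drops to a single bond, C3-C4 rises to a double bond and C3-O5 drops to a single bond. The carbonyl group of the enone is gone, and O5 is an ether oxygen that sits between C1 and C3.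

What does the saddle point of this step look like? The reacting atoms C1, O5, C3 and C4 form a ring of four atoms. The computed geometry has C1-O5 at 1.99 Å at the saddle point of step 2 and a C1-O5 bond order of 0.52. The other three bonds of that ring show a C4-C1 bond order of 1.23, a C3-C4 bond order of 1.46 and a C3-O5 bond order of 1.33.

How high is this barrier? In the calculation the ring closure has a barrier of 50.2 kcal/mol for step 2. Its energy balance is a reaction energy of 27.1 kcal/mol for step 2. For the ring opening, the way back, there is a reverse barrier of 23.1 kcal/mol for step 2.

What may be said of the two steps once they are laid end to end?

The data set computed each step by itself, as a separate entry. Laying them end to end is our doing: one entry's product is the next entry's reactant, and its energies in the two entries agree within 0.05 kcal/mol. Nothing in the numbers says that a molecule would take this road.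

The next two statements are about where the last side and the second saddle point lie on one common scale. This chain ends 17.8 kcal/mol above the starting molecule. Step 2's barrier, 50.2 kcal/mol, is counted from the product of step 1, which lies 9.3 kcal/mol below the starting molecule: so the saddle point of step 2 lies 40.9 kcal/mol above the starting molecule.

The two statements that close the text are about the top of the profile. Step 1 has the largest barrier, 73.6 kcal/mol, which is also the largest rise to any later saddle point: judged by electronic energy, it is the slowest step of this chain. No point of this chain lies higher than the saddle point of step 1, 73.6 kcal/mol above the starting molecule.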